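The two starting molecules are the diene `FC(F)(F)/[CH:8]=[CH:3]/[CH:5]=[CH2:2]` and the alkene `N#C/[CH:7]=[CH:1]\C#N`. In the diene a trifluoromethyl group sits on the terminal carbon C8, while the other terminus, C2, is an unsubstituted methylene end; C3 and C5 are the inner carbons and carry only hydrogen. In the alkene each of the two carbons C7 and C1 bears one cyano group, and the two cyano groups stand on the same side of the double bond. Both paths make the same changes. C2-C7 forms and C8-C1 forms, so a ring closes. C2-C5, C3-C8 and C7-C1 each drop to a single bond, and C5-C3 rises to a double bond. The product is a cyclohexene in which the carbon with the trifluoromethyl group stands next to a carbon with a cyano group. At the transition state the reacting atoms form a ring of six atoms in either case. The fork lies only in the relative configuration at C8: the exo path gives `N#C[C@H]1[C@@H](C#N)CC=C[C@@H]1C(F)(F)F`, the endo path gives `N#C[C@@H]1[C@H](C(F)(F)F)C=CC[C@@H]1C#N`.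

From the structures alone, the forecaster reasoned that the endo approach would bring both cyano groups near the inner diene carbons. It reasoned that their pi systems could then overlap with the developing pi system of the diene, and that this attraction would be absent in the exo approach. Against this the forecaster argued that the endo approach should put the trifluoromethyl group close to the neighbouring cyano group, and that this contact would be repulsive. The forecaster thought that the long forming bond and the free rotation of the trifluoromethyl group would soften that contact. The forecaster judged that the endo path would keep the lower barrier, with the usual margin expected to be eroded by the repulsion.

For all energies that come now, the level is ωB97M-V/def2-TZVP//B3LYP-D3(BJ)/def2-SVP in the gas phase and the energies are given in electronic energy, unless something else is named; a barrier is counted from the separated molecules. As to which barrier lies where, the blind forecast that the endo path would have the lower barrier holds: the barrier in electronic energy above the separated molecules at ωB97M-V/def2-TZVP//B3LYP-D3(BJ)/def2-SVP in the gas phase on the exo path, 20.7 kcal/mol, is higher than that on the endo path, 19.5 kcal/mol. In terms of the difference, the barrier in electronic energy above the separated molecules at ωB97M-V/def2-TZVP//B3LYP-D3(BJ)/def2-SVP in the gas phase of the exo path lies 1.2 kcal/mol above that of the endo path. The blind forecast of 1.5 kcal/mol for the gap by which the endo path would lie below the other, both barriers taken in electronic energy above the separated molecules at ωB97M-V/def2-TZVP//B3LYP-D3(BJ)/def2-SVP in the gas phase, came out 0.3 kcal/mol too large, which counts as a hit. On these barriers the endo path is favoured over the exo path, of the paths computed.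

The next question is what distinguishes the two saddle points. For this purpose the bond orders are of Wiberg's kind, in the IAO basis and the charges are IAO charges, at B3LYP-D3(BJ)/def2-SVP. On the exo side, C2-C7 and C8-C1 are about equally far along at the exo transition state, and at the endo transition state, C2-C7 and C8-C1 are about equally far along. As for the position along the path, the transition state is early in both paths. Set side by side, the two paths are about the same in the share of its change in bond order that C2-C7 has made, the share of its change in bond order that C8-C1 has made, the charge on C2, the charge on C8, the charge on C7 and the charge on C1, all at the transition state.

The product side is a separate matter: the reaction energy in electronic energy between the separate, relaxed molecules of the two sides at ωB97M-V/def2-TZVP//B3LYP-D3(BJ)/def2-SVP in the gas phase on the exo path, -48.0 kcal/mol, is lower than that on the endo path, -46.2 kcal/mol. At the level of the geometries themselves, the barrier in electronic energy above the separated molecules at B3LYP-D3(BJ)/def2-SVP in the gas phase on the exo path, 14.2 kcal/mol, is higher than that on the endo path, 13.0 kcal/mol.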